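Notes to self on this one. The forecaster could see the drawn structures and the bonds that change, and nothing of the calculation: no energy and no length. The step as drawn: `c1(cc2c(n[c:9]([Cl:2])c(c2)[C@H]2C3C(=O)CC(C)(C)CC=3N(C(N)=C2C(=O)OCC)Nc2ccc(C)cc2)cc1)Cl.c1cccc[c:8]1[O-:1]>>C1C2N(C(=C(C(=O)OCC)[C@@H](c3cc4c(n[c:9]3[O:1][c:8]3ccccc3)ccc(Cl)c4)C=2C(=O)CC1(C)C)N)Nc1ccc(C)cc1.[Cl-:2]`. The drawing shows an attack of an anionic nucleophile on a halogen-bearing aromatic carbon.

Read off the drawing: C9 is a ring carbon next to the ring nitrogen and carries Cl2, and O1 is the anionic oxygen of the phenoxide, bonded to C8. Between the two sides C9-O1 forms and C9-Cl2 breaks, and chloride stands on the product side.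

The forecaster reasoned that the ring nitrogen could hold the negative charge during attack. It thought the remote chlorine would add a small inductive pull. It judged a single ring nitrogen to be only moderate activation. It also expected phenoxide to be a fairly weak nucleophile, with its charge delocalized. The forecaster pictured one dominant saddle point with the oxygen well bound and the chlorine stretching. In the forecaster's view the amino group and the hydrazine-type hydrogen should hold the phenoxide tightly before attack. Reaching C9 would mean giving up part of that hold, and that should raise the barrier. Some of those contacts might persist, and the departing chloride might gain from them, which should offset the penalty somewhat. All this would fix its figure for the barrier. It expected C9-O1 to be partly formed at the transition state, above a normal aryl ether length. It expected C9-Cl2 to be stretched beyond its usual value, with a somewhat adduct-like saddle point.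

Now the calculation. The source of both energies and geometries is the neural network potential OrbMol v2. Counting starts at the partners' complex, in gas-phase electronic energy, where nothing else is named.

How high is the step? The climb comes out as a barrier of 10.4 kcal/mol. The blind forecast of 22.0 kcal/mol for the barrier turned out 11.6 kcal/mol too high. For the step as a whole there is a reaction energy that comes to -38.7 kcal/mol from start to end of the path, with the products together as one complex. A single initial conformer lies behind the barrier.

Next, the bonds. The charges and the Wiberg bond orders were computed with GFN2-xTB. Computed bond orders are C9-O1 with a bond order of 0.50 at the saddle, C9-Cl2 with a bond order of 0.82 and C8-O1 with a bond order of 1.21.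

Then the lengths, oxygen side in front. The optimised structures give C9-O1 of length 1.35 Å in the path's last minimum. The saddle point has C9-O1 at 1.81 Å at the transition state. The forecast of 1.85 Å for C9-O1 came out 0.04 Å too long.

Over on the chlorine side, the computation returns C9-Cl2 measuring 1.74 Å at the path's start. The saddle point has C9-Cl2 measuring 1.85 Å in the transition structure. The guess of 2.02 Å for C9-Cl2 ended up 0.17 Å too long. The potential was fitted to ωB97M-V/def2-TZVPD. To match DFT on like steps, the energy of the saddle point was lowered by three tenths of a kcal/mol.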